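`C[C@@H:2]1[CH:6]=[C:8](c2ccccn2)[CH2:7][C:3]1=[O:5]>>C/[CH:2]=[CH:6]/[C:8](c1ccccn1)=[CH2:7].[C-:3]#[O+:5]`

`C[C@H:2]1[CH:6]=[C:8](C=O)[CH2:7][C:3]1=[O:5]>>C/[CH:2]=[CH:6]/[C:8](C=O)=[CH2:7].[C-:3]#[O+:5]`

The two reactions shown share their class: either one, taken from left to right as drawn, is a cheletropic loss of carbon monoxide from a cyclic ketone to a diene.

The 2-pyridyl member and the formyl member share one carbon frame and one set of labels. The left-hand side of each is a single molecule: a five-membered ring ketone with a methyl group and one ring double bond. Going round the ring, C3 carries O5 and is bonded to C2 and C7, C2 bears the methyl group and is bonded to C6, C6 is double-bonded to C8, and C8 closes the ring through C7. The right-hand side of each is two molecules: carbon monoxide, made of C3 and O5, and an open-chain diene with C2, C6, C8 and C7 in a row. C2-C3 and C7-C3 are gone, and no new pair of atoms is bonded. C2-C6 rises to a double bond, C8-C7 rises to a double bond, and C6-C8 drops to a single bond. C3-O5, double in the ketone, is triple in carbon monoxide.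

The one group that changes is the group on C8: a 2-pyridyl ring in one member, a formyl group in the other. On the left-hand side it sits on a carbon of the ring double bond, next to C7, the atom bonded to C3. On the right-hand side it sits on C8 as an inner carbon of the diene, so on both sides it stands on an atom whose bonds change.

The structures of reactants and products were optimised once, in the gas phase, and both media use them; for both members the reaction energy is taken between the separate, relaxed molecules of the two sides, right-hand side less left-hand side; only the medium changes; the reaction energies stay electronic and at B3LYP-D3(BJ)/def2-SVP; a difference of 1.0 kcal/mol or less is too close to call; above that, the lower reaction energy is the more negative or less positive one.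

In the gas phase the 2-pyridyl member shows a reaction energy of 32.4 kcal/mol, the formyl member one of 28.5 kcal/mol; the formyl member's reaction energy is the lower of the two, by 3.9 kcal/mol.

The 2-pyridyl member has a reaction energy of 33.5 kcal/mol in a conductor-like polarizable continuum model of toluene, the formyl member one of 30.1 kcal/mol: the formyl member is lower in reaction energy by 3.4 kcal/mol.

The difference, the formyl member's reaction energy less the 2-pyridyl member's, is itself a reaction energy: that of a formal exchange, the formyl member's reaction run forwards and the 2-pyridyl member's run backwards.

As the medium changes, the 2-pyridyl member's reaction energy shifts by +1.1 kcal/mol, the formyl member's by +1.6 kcal/mol; the difference reads -3.9 kcal/mol in the gas phase and -3.4 kcal/mol in the conductor-like model of toluene and so changes by 0.5 kcal/mol.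

The count for this class covers 320 pairs built from 264 reactions: one reaction energy shifts by 1.3 kcal/mol and a pair's difference by 0.2 kcal/mol (median sizes); in eight pairs out of ten the difference changes by 0.4 kcal/mol at most; for the 192 pairs that can be ranked in the gas phase, the ranking in the conductor-like model of toluene is the same in 178, reversed in none and too close to call in 14; this pair was itself counted.

Looking ahead to the next pair of this class, take the difference as it stands in the gas phase and use that value in the conductor-like model of toluene: eight pairs out of ten stay within 0.4 kcal/mol; in 178 of the 192 ranked pairs the lower member stays the same; one reaction energy alone shifts by 1.3 kcal/mol in the median, at least double the 0.2 kcal/mol of a difference; what is measured is the change of medium, not the error of the continuum model.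

Held against that rule, this pair's difference changes by 0.5 kcal/mol, outside the rule's 0.4 kcal/mol; the ranking is the same both times: the formyl member lies lower in the gas phase and in the conductor-like model of toluene.

How often such an estimate holds was counted on some computed cases of the class; for further cases it may hold less often.

With the geometries unchanged, a better level, ωB97M-V/def2-TZVP, gives gas-phase reaction energies of +27.2 kcal/mol for the 2-pyridyl member and +24.5 kcal/mol for the formyl member.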